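`Nc1co[cH:4][n:2]1`

Question: follow the shift of H4 from C4 to N2 in `Nc1co[cH:4][n:2]1` along its path, and say where the transition state lies and how high the barrier is.

Two bonds are at stake. C4-H4 breaks, and N2-H4 forms. No other bond of the drawn structures is made or broken. In the labelled reactant `Nc1co[cH:4][n:2]1` the carbon C4 stands in the five-membered ring between the ring oxygen and the ring nitrogen N2, and it carries H4. N2 is bonded directly to C4 and carries no hydrogen of its own. An amino group stands on the ring carbon on the other side of N2 and takes no part in the list of changing bonds. In the labelled product `Nc1c[o+][c-:4][nH:2]1` the former H4 stands on N2, the carbon C4 is drawn with a negative formal charge and the ring oxygen beside it with a positive one. The hydrogen thus moves between two atoms that are themselves bonded, and the reacting atoms C4, H4 and N2 form a ring of three atoms at the transition state.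

Three things are open. Where on the path does the transition state lie? How do the two bonds to H4 stand relative to each other there? How high is the barrier?

Two conventions come in ahead of the numbers. For the energies, unless something else is named, an energy here is an electronic energy at B3LYP-D3(BJ)/def2-SVP in the gas phase, and a barrier is counted from the minimum at the reactant end of the path. For the bonds, by bond order is meant the Wiberg bond order in the IAO basis.

The walk starts on the reactant side, and the thing to look at is H4 between its two partners: the distance to the carbon it leaves, the distance to the nitrogen it goes to, and the bond order of each. The calculation gives that at 23% of the stretch of the path in which the bonds change the electronic energy at B3LYP-D3(BJ)/def2-SVP in the gas phase is 66.7 kcal/mol above the minimum at the reactant end of the path, with N2-H4 at 1.46 Å (bond order 0.16), C4-H4 at 1.20 Å (0.74).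

The next thing to look at is the region of the summit, with the same two distances and the same two bond orders. There the calculation gives that at 50% of that stretch the energy is 75.7 kcal/mol, with N2-H4 at 1.22 Å (bond order 0.47), C4-H4 at 1.34 Å (0.40).

Where is the transition state itself? According to the calculation, the transition state lies at 46% of the stretch of the path in which the bonds change. On its character, judged by how far the bond changes have come, the transition state is central.

How do the two bonds to H4 stand there? The calculation finds that at the transition state, C4-H4 and N2-H4 are about equally far along. As for the course of the whole path, along the path the bonds change in one stage.

How high is the climb? For the path just followed the calculation gives a barrier of 76.0 kcal/mol in electronic energy above the minimum at the reactant end of the path at B3LYP-D3(BJ)/def2-SVP in the gas phase. On the same geometries the calculation also gives a barrier of 74.2 kcal/mol in electronic energy above the minimum at the reactant end of the path at ωB97M-V/def2-TZVP//B3LYP-D3(BJ)/def2-SVP in the gas phase.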